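Take the drawing in front of you: `COC(=O)C[N@H+:3](C)[BH3-:1].C[CH:4]=[O:8]>>COC(=O)C[N:3](C)[BH2:1].C[CH2:4][OH:8]`. What sits on the reacting atoms? In the left-hand molecule, N3 carries a methyl group, a methylene group leading to the methyl ester, the hydrogen H3 and the boron atom B1, and B1 carries three hydrogens, among them H1. As drawn, from left to right, this step is a transfer of two hydrogens from an amine borane to a carbonyl group. The partner is an aldehyde: C4 bears a methyl group and one hydrogen, and it is double-bonded to O8. As drawn, N3 has a formal positive charge and B1 a formal negative charge. Which bonds change? Two bonds break, H3-N3 and B1-H1. Two bonds form, H3-O8 and H1-C4. The C4-O8 bond drops to a single bond. What is new on the right-hand side? One product has a hydroxyl group at O8 and two hydrogens on C4. In the other, N3 bears no hydrogen, B1 bears two, and both formal charges are gone. Barriers from the separated molecules, in electronic energy, in the gas phase, on geometries optimised at B3LYP-D3(BJ)/def2-SVP. 9.2 kcal/mol at B3LYP/def2-SVP, 3.8 kcal/mol at B3LYP-D3(BJ)/def2-SVP: this step's barrier moves by -5.4 kcal/mol between the two. In its class, 63 steps computed alike, the same change comes to -5.8 kcal/mol in the median and to between -6.6 kcal/mol and -4.8 kcal/mol in eight of ten: this step lies inside that span. For a next step of this class computed alike, add the class's median to its barrier at B3LYP/def2-SVP and allow 1.0 kcal/mol either way for the barrier at B3LYP-D3(BJ)/def2-SVP: in eight of ten cases or more a counted step stayed within the allowance. By themselves this step's two barriers differ by 5.4 kcal/mol; the median puts the sum at 3.4 kcal/mol, a distance of 0.4 kcal/mol: within the allowance. None of the 63 steps counted is this step. B3LYP-D3(BJ)/def2-SVP puts this step's barrier too low: on the same geometries ωB97M-V/def2-TZVP gives 10.8 kcal/mol.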